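`C[c:10]1[n:1][cH:11][cH:3][n:4][n:8]1.CS(=O)(=O)[C:7](C)=[CH2:6]>>CS(=O)(=O)[C@:7]1(C)[C@:10]2(C)[N:1]=[CH:11][C@@H:3]([N:4]=[N:8]2)[CH2:6]1`

`C[c:10]1[n:1][cH:11][cH:3][n:4][n:8]1.C[C:7](C)=[CH2:6]>>C[C@:10]12[N:1]=[CH:11][C@H:3]([N:4]=[N:8]1)[CH2:6][C:7]2(C)C`

One class holds both reactions shown: taken from left to right as drawn, either one is a Diels-Alder reaction of an azine with an alkene or allene.

Same in both: the left-hand side holds the six-membered azine ring with N1, N4 and N8 in it and a methyl on C10, plus an alkene whose C6 is a methylene end and whose C7 carries a methyl. Each right-hand side is one bicyclic molecule, with bridgeheads C10 and C3 and three two-atom bridges: N1-C11, N8-N4 and C7-C6. New on the right, for both members: the bonds C10-C7 and C3-C6. No connection between two atoms is gone, but bond types change: C7-C6 is a double bond on the left and a single bond on the right. In the ring, the right-hand side draws N8-N4 and N1-C11 as double bonds, and C10-N1, C10-N8, N4-C3 and C11-C3 as single bonds. The one changed group is the other substituent on C7: the methylsulfonyl member has a methylsulfonyl group there, bonded through sulfur, and the methyl member has a methyl group. On both sides of each reaction, that group stands directly on C7, an atom whose bonds change; on the right, C7 is a ring atom bonded to C10 and C6.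

Neither kind of energy has structures of its own: structures and harmonic frequencies are those of B3LYP-D3(BJ)/def2-SVP; the four reaction energies are computed at B3LYP-D3(BJ)/def2-SVP for the gas phase; one definition serves both members: right-hand side less left-hand side, taken between the separate, relaxed molecules of the two sides; lower means further towards the negative; at 1.0 kcal/mol or less apart, two reaction energies are too close to call; the conditions behind a free energy are an ideal gas at 1 atm for each molecule, and 298.15 K; a product that is one molecule has less free motion than the two reactants had, and only the free energy counts that loss of entropy.

In electronic energy the reaction energy of the methylsulfonyl member is -15.6 kcal/mol and that of the methyl member -11.2 kcal/mol, so that the methylsulfonyl member lies 4.4 kcal/mol lower.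

The methylsulfonyl member has a reaction energy of 4.3 kcal/mol in free energy, the methyl member one of 8.2 kcal/mol; the difference comes to 3.9 kcal/mol, and the lower value belongs to the methylsulfonyl member.

Run the methyl member's reaction forwards and the methylsulfonyl member's backwards, on paper: the energy of that exchange is the methyl member's reaction energy less the methylsulfonyl member's.

The step from electronic energy to free energy changes the reaction energy of the methylsulfonyl member by +19.9 kcal/mol and that of the methyl member by +19.4 kcal/mol; the difference was +4.4 kcal/mol and becomes +3.9 kcal/mol: a change of 0.5 kcal/mol.

The count for this class covers 319 pairs built from 277 reactions: a pair's difference changes by a median of 0.6 kcal/mol, against 18.9 kcal/mol for a reaction energy alone, both as sizes; in eight pairs out of ten the change is 1.1 kcal/mol or less; a lower member can be named in electronic energy in 233 pairs: in free energy the same member is lower in 213, the other in none, and the call is too close in 20; this pair is one of the pairs counted for the class.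

Given a further pair from this class, estimate the difference in free energy by the one in electronic energy; eight times out of ten the two lie within 1.1 kcal/mol; in 213 of the 233 ranked pairs the lower member stays the same; one reaction energy alone shifts by 18.9 kcal/mol in the median, at least double the 0.6 kcal/mol of a difference; what is measured is the change of the kind of energy, not the error of the harmonic treatment.

This pair's own difference changes by 0.5 kcal/mol between the two settings, within the rule's 1.1 kcal/mol; and the methylsulfonyl member keeps the lower reaction energy from electronic energy to free energy.

How often such an estimate holds was counted on some computed cases of the class; for further cases it may hold less often.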